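`Cl[C:9]1=[CH:8]C[CH:6]=[CH:1]1.FC(F)(F)[CH:3]=[O:7]>>FC(F)(F)[C@@H:3]1[C@@H:8]2C[C@@H:6]([CH:1]=[C:9]2Cl)[O:7]1`

`Cl[C:9]1=[CH:8]C[CH:6]=[CH:1]1.C[CH:3]=[O:7]>>C[C@H:3]1[C@H:8]2C[C@H:6]([CH:1]=[C:9]2Cl)[O:7]1`

The pair shown is made of two reactions of a single class: from left to right as drawn, a hetero-Diels-Alder reaction of a diene with a heterodienophile each time.

The trifluoromethyl member and the methyl member share one left-hand partner, a five-membered carbon ring with chlorine on C9, a ring methylene between C8 and C6, and double bonds between C8 and C9 and between C1 and C6. The second molecule on the left of each is an aldehyde, whose carbon C3 is doubly bonded to O7. The right-hand side of each holds one bicyclic molecule. It has two bonds that the left-hand side does not have: C8-C3 and C6-O7. These new bonds close a six-membered ring of C3, C8, C9, C1, C6 and O7, and the ring methylene bridges C8 and C6 across it. The bonds C8-C9, C1-C6 and C3-O7 each drop to a single bond, while C9-C1 rises to a double bond. The one group that is changed stands on C3: a trifluoromethyl group in the trifluoromethyl member, a methyl group in the methyl member. On the left-hand side, this group is attached directly to the aldehyde carbon C3. On the right-hand side, it is attached to the same atom, now a ring member bonded to C8 and O7, so on each side it sits on an atom whose bonds change.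

The reaction energies compared are electronic ones, for the gas phase; right-hand side less left-hand side, taken between the separate, relaxed molecules of the two sides: that is either member's reaction energy; which member has the lower, that is the more negative, reaction energy is said only for differences above 1.0 kcal/mol; the same structures, those optimised at B3LYP-D3(BJ)/def2-SVP, are used at both levels.

The trifluoromethyl member's reaction energy at M06-2X/def2-TZVP amounts to -20.2 kcal/mol, the methyl member's to -10.9 kcal/mol: a difference of 9.3 kcal/mol, and the trifluoromethyl member lies lower.

At ωB97M-V/def2-TZVP, -20.8 kcal/mol is computed as the reaction energy of the trifluoromethyl member, -11.6 kcal/mol as that of the methyl member; the two differ by 9.2 kcal/mol, with the trifluoromethyl member the lower.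

Subtracting the trifluoromethyl member's reaction energy from the methyl member's gives the energy of a formal exchange: the methyl member's reaction forwards, the trifluoromethyl member's backwards.

The trifluoromethyl member's reaction energy shifts by -0.6 kcal/mol between M06-2X/def2-TZVP and ωB97M-V/def2-TZVP; the methyl member's shifts by -0.7 kcal/mol; with its sign, the difference is +9.3 kcal/mol before and +9.2 kcal/mol after the change, 0.1 kcal/mol apart.

For this class the count runs over 527 pairs, which draw on 530 reactions: the median shift of a reaction energy is 0.7 kcal/mol in size, the median change of a difference 0.2 kcal/mol; eight in ten differences change by 0.5 kcal/mol or less; for the 373 pairs that can be ranked at M06-2X/def2-TZVP, the ranking at ωB97M-V/def2-TZVP is the same in 354, reversed in none and too close to call in 19; that count includes this pair.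

For a pair of the class that was not counted, the difference at M06-2X/def2-TZVP is kept as the estimate at ωB97M-V/def2-TZVP, with 0.5 kcal/mol either way covering eight cases out of ten; of the 373 ranked pairs the ranking survives in 354; the 0.2 kcal/mol of a difference compares with 0.7 kcal/mol for a reaction energy on its own: at least double; the accuracy of either level is not what these counts test.

The rule, applied to this pair, misses by 0.1 kcal/mol, within the 0.5 kcal/mol allowed; at M06-2X/def2-TZVP as at ωB97M-V/def2-TZVP, the lower reaction energy belongs to the trifluoromethyl member.

How often such an estimate holds was counted on some computed cases of the class; for further cases it may hold less often.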